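`C[C@H:5](c1ccoc1)[c:2]1[n:3][o:8][c:6](=O)[o:9]1`

Which bonds change in the step below, and what barrier does it have in two kinds of calculation? C5 is a stereocentre that bears a methyl group, a hydrogen, a furan ring joined through a ring carbon one atom removed from the ring oxygen, and C2. C2 belongs to a five-membered ring that runs C2, N3, O8, C6, O9 and back to C2. In this ring C2 has a double bond to N3, N3 has a single bond to O8, and O9 has single bonds to C2 and C6; C6 also bears a carbonyl oxygen outside the ring. The reaction as drawn is `C[C@H:5](c1ccoc1)[c:2]1[n:3][o:8][c:6](=O)[o:9]1>>C[C@H:5](c1ccoc1)[N:3]=[C:2]=[O:9].O=[C:6]=[O:8]`. As drawn, from left to right, this step is a loss of carbon dioxide from a dioxazolone to an isocyanate (the Lossen type). Three bonds break and one forms. C5-C2 breaks, so C5 parts from the ring carbon that held it, and C5-N3 forms on the neighbouring ring nitrogen. The methyl group, the hydrogen and the furan ring stay on C5. N3-O8 breaks and C6-O9 breaks, so the ring is cut at two places into a fragment holding C2, N3 and O9 and a fragment holding C6 and O8. C2-O9 rises to a double bond. O8-C6 rises to a double bond. The new isocyanate `C[C@@H:5]([N:3]=[C:2]=[O:9])c1ccoc1` has N3 between C5 and C2, and C2 has N3 and O9 as its two neighbours. The second product is `O=[C:6]=[O:8]`, in which C6 bears O8 and its carbonyl oxygen. Both barriers are electronic energies in the gas phase, counted from the reactant at its lowest located minimum, on geometries from B3LYP-D3(BJ)/def2-SVP. -0.5 kcal/mol: by so much this step's barrier moves from B3LYP/def2-SVP, 36.7 kcal/mol, to B3LYP-D3(BJ)/def2-SVP, 36.2 kcal/mol. Over 213 steps of the class, computed alike, that change has a median of -0.3 kcal/mol; its middle eight tenths run from -0.6 kcal/mol to -0.2 kcal/mol: this step lies inside that span. A small median move, -0.3 kcal/mol: what counts on a next step of this class computed alike is the allowance, 0.3 kcal/mol around the barrier at B3LYP/def2-SVP with the median added: it held in eight of ten or more of these steps. On this step itself 36.7 kcal/mol with the median added gives 36.4 kcal/mol, 0.2 kcal/mol from the 36.2 kcal/mol at B3LYP-D3(BJ)/def2-SVP: within that allowance; without the median added the miss is 0.5 kcal/mol; this step is one of the 213 steps counted.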